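`Cl/[C:9]([CH:5]=[CH2:3])=[CH:7]\CCC/[CH:2]=[CH:4]/Cl`

Let us start with what we can read off the board, atom by atom. C9 carries a chlorine and sits between C5 and C7. C5 is double-bonded to C3, and C3 is a bare methylene end with no group on it. C7 is double-bonded to C9 and carries a chain of three methylene groups, and that chain runs across to C2. C2 is double-bonded to C4, and C4 carries the second chlorine. So each of the two chlorines sits on or next to a reacting atom. Here is the step as drawn: `Cl/[C:9]([CH:5]=[CH2:3])=[CH:7]\CCC/[CH:2]=[CH:4]/Cl>>Cl[C:9]1=[CH:5][CH2:3][C@H:4](Cl)[C@H:2]2CCC[C@@H:7]12`. The step drawn here, read from left to right, is an intramolecular Diels-Alder reaction. Two bonds form, C3-C4 and C7-C2. In the drawing, C5-C9 rises to a double bond, while C3-C5, C9-C7 and C4-C2 each drop to a single bond. The drawn product has a six-membered ring fused to a five-membered ring.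

What should we look for, going by these structures alone? The forecaster reasoned that the chain would hold C7 close to C2, so C7-C2 should form first. It thought C3-C4 would lag behind. The forecaster expected a single transition state and one continuous stage with no intermediate. The forecaster argued that neither reacting unit would be strongly polarized and that this would make the climb harder. The forecaster pictured a central transition state, since significant bond formation should come before any stabilization.

Now we follow the path on the board. What follows is electronic energy at B3LYP-D3(BJ)/def2-SVP in the gas phase, with each barrier counted from the minimum at the reactant end of the path, wherever nothing else is named. The bond orders are of Wiberg's kind, in the IAO basis and the charges are IAO charges.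

Where does the transition state lie? The transition state is reached at 45% of the stretch of the path in which the bonds change. Looking at C3-C4 and C7-C2 there, the point at 45% of the stretch of the path in which the bonds change has an electronic energy at B3LYP-D3(BJ)/def2-SVP in the gas phase of 21.0 kcal/mol above the minimum at the reactant end of the path, with 2.26 Å for C3-C4 (bond order 0.35), 2.22 Å for C7-C2 (0.35).

Let us write the height of that saddle next to it. The climb to the transition state comes out as a barrier of 25.5 kcal/mol at ωB97M-V/def2-TZVP//B3LYP-D3(BJ)/def2-SVP in the gas phase, in electronic energy, above the minimum at the reactant end of the path. Beside it we write a barrier of 21.0 kcal/mol at B3LYP-D3(BJ)/def2-SVP in the gas phase, in electronic energy, above the minimum at the reactant end of the path. The blind forecast of 28.0 kcal/mol for the barrier in electronic energy above the minimum at the reactant end of the path at B3LYP-D3(BJ)/def2-SVP in the gas phase turned out 7.0 kcal/mol too high.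

Do C7-C2 and C3-C4 change one after the other? The blind forecast that C7-C2 would change before C3-C4 along the path does not hold: along the path C7-C2 and C3-C4 change together. As to the place of the saddle within the bond change, the blind forecast that the transition state would be central does not hold: at the transition state the two forming bonds stand, on average, at 36% of their change in bond order; under 40% counts as early and over 60% as late, so it is early; the per cent of the stretch measures something else, the place on the way. The blind forecast that the path would run in one stage holds: the path has a single stage.

We stay with C3-C4 and C7-C2 and move on along the path. The point at 99% of the stretch of the path in which the bonds change has an electronic energy at B3LYP-D3(BJ)/def2-SVP in the gas phase of 22.5 kcal/mol below the minimum at the reactant end of the path, with 1.66 Å for C3-C4 (bond order 0.95), 1.69 Å for C7-C2 (0.91). The path goes on beyond the point at 99% of that stretch: the energy there is still 18.6 kcal/mol above the minimum at the product end of the path. For the two ends of the path, the calculation gives a reaction energy of -41.1 kcal/mol at B3LYP-D3(BJ)/def2-SVP in the gas phase, in electronic energy, between the minima at the two ends of the path.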